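I look at the groups in `C/[N:8]=[N+:7](\C)[N-:6]c1cccc(F)c1.C[C:3]#[CH:1]>>C[N:8]1[N:7](C)[N:6](c2cccc(F)c2)[CH:1]=[C:3]1C`. N8 carries a methyl group. N7, the central nitrogen, carries a methyl group and the formal positive charge. N6 carries the formal negative charge and a fluorophenyl ring. On the other partner, C3 carries a methyl group and C1 carries a hydrogen. The step drawn here, read from left to right, is a 1,3-dipolar cycloaddition of an azimine to an alkyne. I commit to the bond count: two bonds form, N8-C3 and N6-C1. A ring of five atoms closes through N6, N7, N8, C3 and C1. The triple bond C3-C1 ends as a double bond. N8-N7 drops to a single bond.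

What height is plausible? The forecaster reasoned that this dipole is high in energy, with a weak nitrogen-nitrogen pi bond. It reasoned that the barrier should lie below that of azides or nitrones with the same alkyne. And the energy of the whole step? The forecaster reasoned that two strong carbon-nitrogen sigma bonds pay for the alkyne pi bond and the weak nitrogen-nitrogen pi bond. It thought that lone-pair repulsion along the three-nitrogen chain caps the energy released. It expected a clearly downhill step all the same.

Now I fix my terms: energies are given in electronic energy at ωB97M-V/def2-TZVP//B3LYP-D3(BJ)/def2-SVP in the gas phase, unless something else is named, and a barrier is counted from the separated molecules. The calculation arrives at a barrier in electronic energy above the separated molecules at ωB97M-V/def2-TZVP//B3LYP-D3(BJ)/def2-SVP in the gas phase that comes to 17.8 kcal/mol. The blind forecast of 13.0 kcal/mol for the barrier in electronic energy above the separated molecules at ωB97M-V/def2-TZVP//B3LYP-D3(BJ)/def2-SVP in the gas phase came out 4.8 kcal/mol too low.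

That is the bare electronic energy, so I move on one kind at a time. Zero-point energy comes next, and I write down a barrier in electronic energy with zero-point energy above the separated molecules at ωB97M-V/def2-TZVP//B3LYP-D3(BJ)/def2-SVP in the gas phase that comes to 18.9 kcal/mol. The enthalpy of activation is the heat content of the saddle point minus that of the separated molecules, with zero-point and thermal motion included. For this kind I note a barrier in enthalpy above the separated molecules at ωB97M-V/def2-TZVP//B3LYP-D3(BJ)/def2-SVP in the gas phase that comes to 18.2 kcal/mol. Free energy is the next stop, where I find a barrier in free energy (harmonic, 1 atm) above the separated molecules at ωB97M-V/def2-TZVP//B3LYP-D3(BJ)/def2-SVP in the gas phase that comes to 30.7 kcal/mol. I switch the treatment of the low modes and have a barrier in free energy (low modes after Grimme, 1 atm) above the separated molecules at ωB97M-V/def2-TZVP//B3LYP-D3(BJ)/def2-SVP in the gas phase that comes to 31.1 kcal/mol. I switch the standard state and have a barrier in free energy (harmonic, 1 M) above the separated molecules at ωB97M-V/def2-TZVP//B3LYP-D3(BJ)/def2-SVP in the gas phase that comes to 28.8 kcal/mol. Both switches at once leave me with a barrier in free energy (low modes after Grimme, 1 M) above the separated molecules at ωB97M-V/def2-TZVP//B3LYP-D3(BJ)/def2-SVP in the gas phase that comes to 29.2 kcal/mol.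

Now I keep the structures and swap the level. On the geometries optimised at B3LYP-D3(BJ)/def2-SVP, the saddle point's and those of the minima on both sides, the barrier in electronic energy above the separated molecules in the gas phase comes to 14.6 kcal/mol at B3LYP-D3(BJ)/def2-SVP, 13.5 kcal/mol at PBE0-D3(BJ)/def2-SVP, 17.0 kcal/mol at ωB97X-D/def2-SVP, 20.5 kcal/mol at ωB97X-D/def2-TZVP and 17.8 kcal/mol at ωB97M-V/def2-TZVP. I measure each against the level of the geometry. In electronic energy in the gas phase, the change from B3LYP-D3(BJ)/def2-SVP to PBE0-D3(BJ)/def2-SVP//B3LYP-D3(BJ)/def2-SVP lowers the barrier, counted from the separated molecules, by 1.1 kcal/mol. In electronic energy in the gas phase, the change from B3LYP-D3(BJ)/def2-SVP to ωB97X-D/def2-SVP//B3LYP-D3(BJ)/def2-SVP raises the barrier, counted from the separated molecules, by 2.4 kcal/mol. In electronic energy in the gas phase, the change from B3LYP-D3(BJ)/def2-SVP to ωB97X-D/def2-TZVP//B3LYP-D3(BJ)/def2-SVP raises the barrier, counted from the separated molecules, by 5.9 kcal/mol.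

That settles the climb, so I go on to where the step leads. The calculation gives a reaction energy in electronic energy between the separate, relaxed molecules of the two sides at ωB97M-V/def2-TZVP//B3LYP-D3(BJ)/def2-SVP in the gas phase that comes to -56.9 kcal/mol. The blind forecast of -38.0 kcal/mol for the reaction energy in electronic energy between the separate, relaxed molecules of the two sides at ωB97M-V/def2-TZVP//B3LYP-D3(BJ)/def2-SVP in the gas phase came out 18.9 kcal/mol too high. I record a reaction energy in electronic energy between the minima at the two ends of the path at ωB97M-V/def2-TZVP//B3LYP-D3(BJ)/def2-SVP in the gas phase that comes to -44.0 kcal/mol. I also record a reaction energy in electronic energy between the minima at the two ends of the path at B3LYP-D3(BJ)/def2-SVP in the gas phase that comes to -41.1 kcal/mol.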